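The two partners can be read from their drawings before anything is computed. In `CC[C:8](C(=O)OC)=[N+:3]=[N-:7]` the carbon C8 stands at one end of the diazo unit, and N3 and N7 complete that unit, with N7 as the terminal nitrogen. The same carbon C8 carries an ethyl group and a methyl ester group. In `CO[C:1]#[CH:2]` the triple bond joins C1 and C2. C1 carries a methoxy group through its oxygen, and C2 carries a single hydrogen atom. A ring can close where the two ends of the diazo unit, C8 and N7, each meet one alkyne carbon. The two alkyne carbons differ, which leaves two ways to pair them, and each way has its own name.

On the path called substituted carbon at carbon, C8 meets the methoxy-bearing carbon: `CC[C:8](C(=O)OC)=[N+:3]=[N-:7].CO[C:1]#[CH:2]>>CC[C@:8]1(C(=O)OC)[N:3]=[N:7][CH:2]=[C:1]1OC`. Here C8-C1 forms and N7-C2 forms. On the path called substituted carbon at nitrogen, C8 meets the carbon with the hydrogen atom: `CC[C:8](C(=O)OC)=[N+:3]=[N-:7].CO[C:1]#[CH:2]>>CC[C@@:8]1(C(=O)OC)[N:3]=[N:7][C:1](OC)=[CH:2]1`. Here C8-C2 forms and N7-C1 forms. The products `CC[C@:8]1(C(=O)OC)[N:3]=[N:7][CH:2]=[C:1]1OC` and `CC[C@:8]1(C(=O)OC)[CH:2]=[C:1](OC)[N:7]=[N:3]1` each hold a ring of five atoms, made of C8, N3, N7 and the two former alkyne carbons. In each drawing C1-C2 is a double bond and C8-N3 a single bond. In `CC[C@:8]1(C(=O)OC)[N:3]=[N:7][CH:2]=[C:1]1OC` the methoxy-bearing carbon sits next to C8, and in `CC[C@:8]1(C(=O)OC)[CH:2]=[C:1](OC)[N:7]=[N:3]1` it sits next to N7.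

The forecaster reasoned that C8 would be the nucleophilic end of the diazo unit. The forecaster reasoned that the ester group would lower the unoccupied orbital of the diazo compound. It thought that this orbital would concentrate on C8, which is probably mistaken, since in a diazo ester it tends to be larger on the terminal nitrogen, N7. The forecaster reasoned that the methoxy group would make C2 the electron-rich end of the alkyne, with the largest coefficient in the occupied orbital. The forecaster judged that the pairing of the alkyne's occupied orbital with the diazo unoccupied orbital would control the approach. On the forecaster's picture of the unoccupied orbital, that pairing should favour a bond between C2 and C8. The forecaster argued that C8 with its two substituents would also reach for the unsubstituted C2. The forecaster expected that the substituted carbon at nitrogen path would have the lower barrier, and that the gap between the paths would be clear.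

From here on, here the level is ωB97M-V/def2-TZVP//B3LYP-D3(BJ)/def2-SVP in the gas phase, energies are told in electronic energy and a barrier is measured from the separated molecules, save where something else is named. The blind forecast that the substituted carbon at nitrogen path would have the lower barrier does not hold: the barrier in electronic energy above the separated molecules at ωB97M-V/def2-TZVP//B3LYP-D3(BJ)/def2-SVP in the gas phase on the substituted carbon at nitrogen path, 18.1 kcal/mol, is higher than that on the substituted carbon at carbon path, 16.2 kcal/mol. As for the size of the separation, the blind forecast of 3.0 kcal/mol for the gap by which the substituted carbon at nitrogen path would lie below the other, both barriers taken in electronic energy above the separated molecules at ωB97M-V/def2-TZVP//B3LYP-D3(BJ)/def2-SVP in the gas phase, came out 4.9 kcal/mol too large.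

The discussion now stays with the two computed transition states and what can be read from them. Both have the ester carbonyl group s-trans to the C8-N3 double bond, and in each the reacting atoms form a ring of five atoms. How far have the new bonds come at these points? For this question, by bond order is meant the Wiberg bond order in the IAO basis, at B3LYP-D3(BJ)/def2-SVP. C8-C1 has covered 29% of the way to its product bond order at the transition state of the substituted carbon at carbon path, and N7-C2 has covered 23% of the way to its product bond order. In the rival pairing, C8-C2 has covered 29% of the way to its product bond order at the transition state of the substituted carbon at nitrogen path, and N7-C1 has covered 22% of the way to its product bond order. The transition state is early in both paths. Set side by side, the two paths are about the same in the mean share of their change in bond order that the two forming bonds have made and the synchronicity, all at the transition state.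

In the calculation, the substituted carbon at carbon path is favoured over the substituted carbon at nitrogen path, of the paths computed, and the barrier in electronic energy above the separated molecules at ωB97M-V/def2-TZVP//B3LYP-D3(BJ)/def2-SVP in the gas phase of the substituted carbon at nitrogen path lies 1.9 kcal/mol above that of the substituted carbon at carbon path.

What lies beyond the saddle points? Each path closes to its own ring. The ring with the methoxy-bearing carbon beside C8 comes with a reaction energy on the substituted carbon at carbon path of -59.1 kcal/mol in electronic energy between the separate, relaxed molecules of the two sides at ωB97M-V/def2-TZVP//B3LYP-D3(BJ)/def2-SVP in the gas phase. The ring with that carbon beside N7 comes with a reaction energy on the substituted carbon at nitrogen path of -58.1 kcal/mol in electronic energy between the separate, relaxed molecules of the two sides at ωB97M-V/def2-TZVP//B3LYP-D3(BJ)/def2-SVP in the gas phase.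

What of the level used for the geometries themselves? The barrier in electronic energy above the separated molecules at B3LYP-D3(BJ)/def2-SVP in the gas phase on the substituted carbon at nitrogen path, 13.9 kcal/mol, is higher than that on the substituted carbon at carbon path, 12.8 kcal/mol.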